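Notes to self on the hydrogen shift in `c1cn2c(n1)CC2`, written so I can reread them without the files.

The forecaster thought of a hydrogen hopping between two neighbouring ring carbons as soon as it saw the two structures. Here is what the drawings give. The reactant `C1Cn2c1n[cH:8][cH:3]2` is a five-membered ring with two nitrogens, fused to a four-membered ring. C8 carries H8 and sits next to the ring nitrogen that has no substituent. C3 is its carbon neighbour and sits next to the bridgehead nitrogen. In the product `C1CN2C1=[N+]=[C-:8][CH2:3]2` C3 holds two hydrogens, C8 holds none and is drawn with a negative formal charge, and the neighbouring nitrogen is drawn positive with two double bonds. So C8-H8 breaks and C3-H8 forms. The three reacting atoms C8, C3 and H8 make a three-membered ring at the saddle point. The four-membered ring is drawn the same on both sides.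

Now the forecaster's chain of thought, kept short. The forecaster reasoned that a hydrogen moving between two adjacent carbons should pass through a tight three-centre arrangement. It reasoned that such a shift would be costly in itself, since the hydrogen has a single orbital and both carbons would compete for it. The forecaster argued that the product should be a very high-energy isomer, because the cyclic conjugation of the five-membered ring would be gone and a carbanion would sit beside a cationic nitrogen inside a small ring. The forecaster concluded that the step should cost a great deal of energy overall and that the transition state should therefore be late. It expected H8 to be largely bound to C3 at that point, with the link to C8 clearly stretched. The new bond was expected to be the shorter of the two. For the barrier, the forecaster pictured three contributions stacked up: the three-centre cost, the lost ring stabilisation and the electrostatic penalty of the product.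

On to what the calculation gives, geometry first. At the start the molecule has a C8-H8 distance of 1.09 Å at the reactant end of the path, and at the other end it has a C3-H8 distance of 1.10 Å at the product end of the path. In between, the saddle point shows lengths of 1.26 Å for C3-H8 and 1.40 Å for C8-H8 at the transition state. The vibrational analysis there gives a single imaginary frequency of 1098i cm-1. Looking at what moves in that mode, of the stretching of the two forming and breaking bonds in the imaginary mode, C8-H8 makes up 64%.

Next question: how far have the bonds changed at the top? A convention is needed here: by bond order is meant the Wiberg bond order in the IAO basis, by charge the IAO charge, at B3LYP-D3(BJ)/def2-SVP. The calculation gives a C3-H8 bond order of 0.53 at the transition state and a C8-H8 bond order of 0.38. The carbon-carbon link of the triangle comes out with a C8-C3 bond order of 1.22. As a summary measure, the two forming and breaking bonds have made 59% of their change in bond order on average. The calculation also gives a synchronicity of 0.96 at the transition state, and along the path the bonds change in one stage.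

Charges, for the picture of a carbanion building up at C8. The reactant has a charge of -0.08 e on C8 at the reactant end of the path. At the top the calculation gives a charge of -0.22 e on C8 at the transition state and a charge of 0.22 e on H8.

Now the energies. Convention for the rest of these notes: energies are given in electronic energy at M06-2X/def2-TZVP//B3LYP-D3(BJ)/def2-SVP in the gas phase, unless something else is named, and a barrier is counted from the minimum at the reactant end of the path. For the climb the calculation gives a barrier of 77.4 kcal/mol in electronic energy above the minimum at the reactant end of the path at M06-2X/def2-TZVP//B3LYP-D3(BJ)/def2-SVP in the gas phase. For the whole step it gives a reaction energy of 64.6 kcal/mol in electronic energy between the minima at the two ends of the path at M06-2X/def2-TZVP//B3LYP-D3(BJ)/def2-SVP in the gas phase. To see how the methods spread: on this one geometry the barrier in electronic energy above the minimum at the reactant end of the path in the gas phase comes to 79.6 kcal/mol at B3LYP-D3(BJ)/def2-SVP, 75.4 kcal/mol at ωB97M-V/def2-TZVP and 77.4 kcal/mol at M06-2X/def2-TZVP.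

Verdicts, item by item. On the forming bond: the blind forecast of 1.30 Å for C3-H8 at the transition state came out 0.04 Å too long, which counts as a hit. On the breaking bond: the forecast of 1.45 Å for C8-H8 came out 0.05 Å too long, which counts as a hit. On where the saddle point lies along the path: the blind forecast that the transition state would be late does not hold: the saddle point is central. On the height: the blind forecast of 80.0 kcal/mol for the barrier in electronic energy above the minimum at the reactant end of the path at M06-2X/def2-TZVP//B3LYP-D3(BJ)/def2-SVP in the gas phase came out 2.6 kcal/mol too high.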